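`O=[C:5]=[CH:6]Br.C1C[CH:7]=[CH:3]O1`

Two bonds have to be made: C6-C7 forms and C5-C3 forms. No bond is lost outright. C6-C5 drops to a single bond, and C3-C7 drops to a single bond as well. That is all the bookkeeping the drawn structures ask for, and it is worth checking against them.

The bromine-bearing partner is `O=[C:5]=[CH:6]Br`: C5 carries the oxygen, C6 carries the bromine and one hydrogen. The other partner is `C1C[CH:7]=[CH:3]O1`, a five-membered ring in which C3 is bonded to the ring oxygen and C7 to a methylene group. In the product `O=[C:5]1[C@H:6](Br)[C@H:7]2CCO[C@@H:3]12` the atoms C5, C6, C7 and C3 make up a four-membered ring, joined to the five-membered ring along the bond between C7 and C3. The carbonyl carbon ends up next to the carbon that bears the ring oxygen, and the brominated carbon next to C7.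

What has to be known next? How high is the saddle point between these two sides, and how does the answer depend on the level at which the energy is evaluated? Before any value can be read, its terms must be fixed: unless something else is named, an energy here is an electronic energy at B3LYP-D3(BJ)/def2-SVP in the gas phase, and a barrier is counted from the separated molecules. The saddle point and the minima on both sides were optimised at B3LYP-D3(BJ)/def2-SVP, and every other level is a single point on those structures.

On these terms the step has an 18.2 kcal/mol barrier in electronic energy above the separated molecules at B3LYP-D3(BJ)/def2-SVP in the gas phase. Where does the product lie? The same calculation returns a -29.5 kcal/mol reaction energy in electronic energy between the separate, relaxed molecules of the two sides at B3LYP-D3(BJ)/def2-SVP in the gas phase.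

What does the second basis set do while the rest of the name is kept? The single points yield a 20.4 kcal/mol barrier in electronic energy above the separated molecules at B3LYP-D3(BJ)/def2-TZVP//B3LYP-D3(BJ)/def2-SVP in the gas phase. As for the shift, in electronic energy in the gas phase, the change from B3LYP-D3(BJ)/def2-SVP to B3LYP-D3(BJ)/def2-TZVP//B3LYP-D3(BJ)/def2-SVP raises the barrier, counted from the separated molecules, by 2.3 kcal/mol. For the two sides, this level has a -23.7 kcal/mol reaction energy in electronic energy between the separate, relaxed molecules of the two sides at B3LYP-D3(BJ)/def2-TZVP//B3LYP-D3(BJ)/def2-SVP in the gas phase.

And the remaining level, with the original basis set? Here the step comes with a -34.8 kcal/mol reaction energy in electronic energy between the separate, relaxed molecules of the two sides at ωB97X-D/def2-SVP//B3LYP-D3(BJ)/def2-SVP in the gas phase. The saddle point stands at a 21.8 kcal/mol barrier in electronic energy above the separated molecules at ωB97X-D/def2-SVP//B3LYP-D3(BJ)/def2-SVP in the gas phase. Against the geometry's own level, in electronic energy in the gas phase, the change from B3LYP-D3(BJ)/def2-SVP to ωB97X-D/def2-SVP//B3LYP-D3(BJ)/def2-SVP raises the barrier, counted from the separated molecules, by 3.6 kcal/mol.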